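In `O=[C:9]=[C:3](C(F)F)C(F)F`, C3 carries two difluoromethyl groups and is doubly bonded to C9, the carbon that also holds the oxygen. In `FC(F)(F)[C:6]#[CH:4]`, C6 carries a trifluoromethyl group and C4 carries the one hydrogen of the alkyne. The step as drawn is `O=[C:9]=[C:3](C(F)F)C(F)F.FC(F)(F)[C:6]#[CH:4]>>O=[C:9]1[C:3](C(F)F)(C(F)F)[C:6](C(F)(F)F)=[CH:4]1`. As drawn, from left to right, this step is a [2+2] cycloaddition of a ketene with an alkyne to a cyclobutenone. Two bonds form, C3-C6 and C9-C4. C3-C9 drops to a single bond, and C4-C6, triple as drawn, is the double bond of the ring in the product. C3 and C6, the two carbons with fluorinated groups, are neighbours in that ring.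

The saddle point and the minima on both sides were optimised at B3LYP-D3(BJ)/def2-SVP; every other level named here is a single point on those geometries. How high is the barrier of this step, and how far does the number differ from level to level? Unless something else is named, an energy here is an electronic energy at B3LYP-D3(BJ)/def2-SVP in the gas phase and a barrier is counted from the separated molecules.

The shifts come level by level. Going from B3LYP-D3(BJ)/def2-SVP to B3LYP/6-31G(d)//B3LYP-D3(BJ)/def2-SVP, in electronic energy in the gas phase, raises the barrier, counted from the separated molecules, by 3.8 kcal/mol. The next single point keeps that basis set: going from B3LYP-D3(BJ)/def2-SVP to B3LYP-D3(BJ)/6-31G(d)//B3LYP-D3(BJ)/def2-SVP, in electronic energy in the gas phase, lowers the barrier, counted from the separated molecules, by 2.6 kcal/mol. On the same basis set, going from B3LYP-D3(BJ)/def2-SVP to M06-2X/6-31G(d)//B3LYP-D3(BJ)/def2-SVP, in electronic energy in the gas phase, raises the barrier, counted from the separated molecules, by 4.8 kcal/mol. A different basis set comes next: going from B3LYP-D3(BJ)/def2-SVP to M06-2X/def2-TZVP//B3LYP-D3(BJ)/def2-SVP, in electronic energy in the gas phase, raises the barrier, counted from the separated molecules, by 10.7 kcal/mol. For the remaining level, going from B3LYP-D3(BJ)/def2-SVP to ωB97X-D/def2-SVP//B3LYP-D3(BJ)/def2-SVP, in electronic energy in the gas phase, raises the barrier, counted from the separated molecules, by 4.3 kcal/mol.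

What height does each level assign to the barrier itself? In the calculation, one set of structures, the saddle point and the minima on both sides as optimised at B3LYP-D3(BJ)/def2-SVP, gives a barrier in electronic energy above the separated molecules in the gas phase of 26.2 kcal/mol at B3LYP-D3(BJ)/def2-SVP, 30.0 kcal/mol at B3LYP/6-31G(d), 23.6 kcal/mol at B3LYP-D3(BJ)/6-31G(d), 31.0 kcal/mol at M06-2X/6-31G(d), 36.9 kcal/mol at M06-2X/def2-TZVP and 30.5 kcal/mol at ωB97X-D/def2-SVP.

The step from the ketene and the alkyne to the ring also has a reaction energy at each level, taken here in the same order. The optimisation's own level yields a -50.8 kcal/mol reaction energy in electronic energy between the separate, relaxed molecules of the two sides at B3LYP-D3(BJ)/def2-SVP in the gas phase. Next in the order stand a -45.5 kcal/mol reaction energy in electronic energy between the separate, relaxed molecules of the two sides at B3LYP/6-31G(d)//B3LYP-D3(BJ)/def2-SVP in the gas phase and a -52.2 kcal/mol reaction energy in electronic energy between the separate, relaxed molecules of the two sides at B3LYP-D3(BJ)/6-31G(d)//B3LYP-D3(BJ)/def2-SVP in the gas phase. The following two values are a -52.6 kcal/mol reaction energy in electronic energy between the separate, relaxed molecules of the two sides at M06-2X/6-31G(d)//B3LYP-D3(BJ)/def2-SVP in the gas phase and a -42.5 kcal/mol reaction energy in electronic energy between the separate, relaxed molecules of the two sides at M06-2X/def2-TZVP//B3LYP-D3(BJ)/def2-SVP in the gas phase. The remaining value is a -56.6 kcal/mol reaction energy in electronic energy between the separate, relaxed molecules of the two sides at ωB97X-D/def2-SVP//B3LYP-D3(BJ)/def2-SVP in the gas phase.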